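Notes for later, one cycloaddition-type step worth rereading. Start with the drawing. In the ring of `C[c:5]1[n:6][n:4][cH:10][n:2][n:8]1`, C5 carries the methyl group and C10 carries only a hydrogen. These two carbons sit across the ring from each other, with N6 and N4 on one side and N8 and N2 on the other. In `[CH2:3]=[CH:7]Sc1ccccc1`, C7 carries the sulfur, which links it to a phenyl ring, while C3 is the bare methylene end. The whole step as drawn: `C[c:5]1[n:6][n:4][cH:10][n:2][n:8]1.c1ccc(S[CH:7]=[CH2:3])cc1>>C[C@:5]12[N:6]=[N:4][C@H:10]([N:2]=[N:8]1)[C@@H:7](Sc1ccccc1)[CH2:3]2`. The step drawn here, read from left to right, is a Diels-Alder reaction of an azine with an alkene.

Reading the two sides, two bonds form, C5-C3 and C10-C7. C3-C7 drops to a single bond. N6-N4 and N8-N2 each rise to a double bond, and these two units now bridge C5 and C10, alongside the new link through C3 and C7.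

What would one expect from the structures alone? The forecaster pictured the azine ring as the electron-poor partner and the alkene as the electron-rich one. It reasoned that the occupied orbital of the alkene would donate into the empty orbital of the ring. The forecaster argued that the sulfur lone pair would push electron density onto C3, and that C7 could hold positive charge. It thought the methyl group on C5 would work slightly against this. The forecaster concluded that C3 would still reach its partner first, so C5-C3 should change before C10-C7. It reasoned that a small orbital gap would keep the barrier down, while bending the ring would push it back up. The forecaster argued that a strongly exothermic step should pass an early transition state. It expected no intermediate and a single continuous stage.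

Now the calculation. What follows is electronic energy at B3LYP-D3(BJ)/def2-SVP in the gas phase wherever nothing else is named, with each barrier counted from the complex of the two partners. Bond orders are Wiberg bond orders in the IAO basis.

Watch C5-C3 and C10-C7 along the path: at 4% of the stretch of the path in which the bonds change the electronic energy at B3LYP-D3(BJ)/def2-SVP in the gas phase is 6.3 kcal/mol above the complex of the two partners, with C5-C3 at 2.55 Å (bond order 0.07), C10-C7 at 2.68 Å (0.05).

Where does the transition state lie? The transition state comes at 52% of the stretch of the path in which the bonds change. The climb to it comes out as a 17.6 kcal/mol barrier in electronic energy above the complex of the two partners at B3LYP-D3(BJ)/def2-SVP in the gas phase. The calculation also gives a 20.0 kcal/mol barrier in electronic energy above the complex of the two partners at ωB97M-V/def2-TZVP//B3LYP-D3(BJ)/def2-SVP in the gas phase. The blind forecast of 18.0 kcal/mol for the barrier in electronic energy above the complex of the two partners at B3LYP-D3(BJ)/def2-SVP in the gas phase came out 0.4 kcal/mol too high, which counts as a hit. On position, the blind forecast that the transition state would be early does not hold: judged by how far the bond changes have come, the transition state is central. The forecast that C5-C3 would change before C10-C7 along the path has the numbers leaning its way: they put C5-C3 ahead, though not by enough on every measure for a firm call.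

Back to C5-C3 and C10-C7: at 51% of the stretch of the path in which the bonds change the electronic energy at B3LYP-D3(BJ)/def2-SVP in the gas phase is 17.6 kcal/mol above the complex of the two partners, with C5-C3 at 2.05 Å (bond order 0.43), C10-C7 at 2.24 Å (0.30). At 51% of that stretch the path is not yet at its end: the energy there lies 30.1 kcal/mol above the minimum at the product end of the path. The step comes out with a -12.5 kcal/mol reaction energy in electronic energy between the minima at the two ends of the path at B3LYP-D3(BJ)/def2-SVP in the gas phase.

Regarding the shape of the profile, the blind forecast that the path would run in one stage holds: the path has a single stage. B3LYP-D3(BJ)/def2-SVP puts this step's reaction energy too high: on the same geometries ωB97M-V/def2-TZVP gives -17.7 kcal/mol.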